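Let us start with what stands on the board, `CC/[CH:9]=[CH:5]\[O:7][CH2:4][CH:1]=[CH2:8]`. An oxygen, O7, links two arms. On one side sits the vinyl arm, C5 and C9, and C9 carries an ethyl group across a cis double bond. On the other side sits the allyl arm: the methylene C4 on oxygen, then C1, then the terminal methylene C8. To reach `CC[C@@H:9]([CH2:8][CH:1]=[CH2:4])[CH:5]=[O:7]`, C9-C8 forms and O7-C4 breaks. C5-O7 rises to a double bond and C4-C1 rises to a double bond. C9-C5 drops to a single bond and C1-C8 drops to a single bond. At the saddle point the reacting atoms close a ring of six atoms, and its shape is a boat.

What would we say before any number? The forecaster reasoned that trading a carbon-oxygen single bond and a carbon-carbon double bond for a carbonyl and a carbon-carbon single bond should pay clearly. The new stereocentre at C9 was expected to leave that balance nearly untouched. For the climb, the forecaster argued that a boat should cost extra over a chair through eclipsing and a flagpole contact. It thought the ethyl group would add some further cost, while it reasoned that the same alkyl group might stabilise a partly charge-separated saddle point.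

Now we need an energy, and a convention first: what follows is electronic energy at ωB97M-V/def2-TZVP on geometries from B3LYP-D3(BJ)/def2-SVP in the gas phase wherever nothing else is named, with each barrier counted from the reactant at its lowest located minimum. For this boat the calculation gives a barrier of 36.3 kcal/mol in electronic energy above the reactant at its lowest located minimum at ωB97M-V/def2-TZVP//B3LYP-D3(BJ)/def2-SVP in the gas phase. On the height of that climb, the blind forecast of 32.0 kcal/mol for the barrier in electronic energy above the reactant at its lowest located minimum at ωB97M-V/def2-TZVP//B3LYP-D3(BJ)/def2-SVP in the gas phase was 4.3 kcal/mol too low. Across the whole step we find a reaction energy in electronic energy between the separate, relaxed molecules of the two sides at ωB97M-V/def2-TZVP//B3LYP-D3(BJ)/def2-SVP in the gas phase that comes to -19.0 kcal/mol. The blind forecast of -18.0 kcal/mol for the reaction energy in electronic energy between the separate, relaxed molecules of the two sides at ωB97M-V/def2-TZVP//B3LYP-D3(BJ)/def2-SVP in the gas phase was 1.0 kcal/mol too high, which counts as a hit.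

Where do we start counting? Starting at the other zero, the same saddle point shows a barrier of 32.4 kcal/mol in electronic energy above the minimum at the reactant end of the path at ωB97M-V/def2-TZVP//B3LYP-D3(BJ)/def2-SVP in the gas phase.

Next we keep the geometries and change the level: the barrier in electronic energy above the reactant at its lowest located minimum in the gas phase, always with the saddle point and the minima on both sides as optimised at B3LYP-D3(BJ)/def2-SVP, comes to 30.1 kcal/mol at B3LYP-D3(BJ)/def2-SVP, 28.5 kcal/mol at B3LYP-D3(BJ)/def2-TZVP, 36.7 kcal/mol at M06-2X/6-31G(d), 37.1 kcal/mol at M06-2X/def2-TZVP and 36.3 kcal/mol at ωB97M-V/def2-TZVP. As shifts against the geometry's own level, set against B3LYP-D3(BJ)/def2-SVP, B3LYP-D3(BJ)/def2-TZVP//B3LYP-D3(BJ)/def2-SVP lowers the barrier, counted from the reactant at its lowest located minimum, by 1.6 kcal/mol, both in electronic energy in the gas phase. With the other functional, set against B3LYP-D3(BJ)/def2-SVP, M06-2X/6-31G(d)//B3LYP-D3(BJ)/def2-SVP raises the barrier, counted from the reactant at its lowest located minimum, by 6.7 kcal/mol, both in electronic energy in the gas phase, and set against B3LYP-D3(BJ)/def2-SVP, M06-2X/def2-TZVP//B3LYP-D3(BJ)/def2-SVP raises the barrier, counted from the reactant at its lowest located minimum, by 7.1 kcal/mol, both in electronic energy in the gas phase.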